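Look at the starting ring with me, `Cc1c(N)[o:6][c:7]([CH2:9]C)[cH:1]1`. It is a ring of five atoms with one oxygen, O6. On one side of O6 stands C7, which carries the ethyl group through its methylene carbon C9. On the other side of O6 stands the carbon that bears the amino group, and the carbon beyond that bears a methyl group. Next to C7 sits C1, the only ring carbon that holds a hydrogen.

Now read the product, `CC1=C(N)[O+:6]=[C-:7][CH:1]1[CH2:9]C`. Where has the ethyl group gone? It has moved to the neighbouring ring atom. C9-C7 breaks, and C9-C1 forms. C1 now holds four single bonds: to its hydrogen, to C9, to C7 and to the methyl-bearing carbon. C7 is left with only two neighbours, C1 and O6, and is drawn with a negative formal charge, while O6 is drawn with a positive one. In the drawing, C7-O6 rises to a double bond.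

Which atoms take part at the saddle point? C9, C7 and C1, so the reacting atoms there form a ring of three atoms: the migrating carbon bridges the two ring carbons between which it travels.

That is what the drawings tell you. How high is the climb for such a shift of a carbon group? And how much does the answer move when the level of theory is changed while the geometries stay as they are? Before any energy, the convention: barriers are counted from the minimum at the reactant end of the path; unless something else is named they are given in electronic energy, in the gas phase, at B3LYP-D3(BJ)/def2-SVP.

For the climb, the calculation gives an 80.4 kcal/mol barrier in electronic energy above the minimum at the reactant end of the path at B3LYP-D3(BJ)/def2-SVP in the gas phase. For the product end it gives a reaction energy of 60.9 kcal/mol in electronic energy between the minima at the two ends of the path at B3LYP-D3(BJ)/def2-SVP in the gas phase.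

Now take the same functional with its dispersion term left out. What comes of the barrier? The calculation gives an 81.2 kcal/mol barrier in electronic energy above the minimum at the reactant end of the path at B3LYP/def2-SVP//B3LYP-D3(BJ)/def2-SVP in the gas phase, and going from B3LYP-D3(BJ)/def2-SVP to B3LYP/def2-SVP//B3LYP-D3(BJ)/def2-SVP, in electronic energy in the gas phase, moves the barrier, counted from the minimum at the reactant end of the path, by 0.9 kcal/mol, which counts as about the same. The product end comes with a reaction energy of 61.9 kcal/mol in electronic energy between the minima at the two ends of the path at B3LYP/def2-SVP//B3LYP-D3(BJ)/def2-SVP in the gas phase.

Next comes the other functional, with the other basis set. Here the calculation gives a 77.5 kcal/mol barrier in electronic energy above the minimum at the reactant end of the path at M06-2X/def2-TZVP//B3LYP-D3(BJ)/def2-SVP in the gas phase. For the product end it gives a reaction energy of 59.8 kcal/mol in electronic energy between the minima at the two ends of the path at M06-2X/def2-TZVP//B3LYP-D3(BJ)/def2-SVP in the gas phase. And the shift against the geometry's own level? By the calculation, going from B3LYP-D3(BJ)/def2-SVP to M06-2X/def2-TZVP//B3LYP-D3(BJ)/def2-SVP, in electronic energy in the gas phase, lowers the barrier, counted from the minimum at the reactant end of the path, by 2.9 kcal/mol.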